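`C[CH2:9]O[C:2](CO)=[O:5]`

On the carbonyl carbon C2 of ethyl glycolate sit the doubly bonded O5, the ester oxygen and a hydroxymethyl group; on C9, the other carbon bonded to that ester oxygen, sit a methyl group and two hydrogens, one of them H9: `C[CH2:9]O[C:2](CO)=[O:5]>>C[C@H:9]1O[C@@:2]1(CO)[OH:5]`. What is called its class here: steps of two public data sets, computed anew, whose bonds form, break and change in order between the same elements and in the same pattern as this one's. One molecule stands on each side of the arrow, both sides are neutral, and the two structures are isomers. C2 and C9 are linked in the reactant through the ester oxygen alone, and that oxygen stays bonded to both carbons. The reacting atoms are C9, C2, O5 and H9. The C9-H9 bond breaks, and H9 passes from carbon to oxygen as the O5-H9 bond forms. The C2-O5 bond drops to a single bond. The C9-C2 bond forms, a direct carbon-carbon link between the two atoms on either side of the ester oxygen. Two bonds thus form and one breaks, while a fourth bond changes its order. At the saddle point, C9, C2, O5 and H9 make up a ring of four atoms. The methyl group and the hydroxymethyl group keep all their own bonds, and the second hydrogen on C9 stays in place. New in the product `C[C@H:9]1O[C@:2]1([OH:5])CO` is a three-membered ring of C2, C9 and the former ester oxygen, an oxirane with no carbonyl group left: C2 now bears a hydroxyl group and the hydroxymethyl group, C9 the methyl group and one hydrogen, and both ring carbons are stereocentres as drawn. Electronic energies in the gas phase, barriers from the minimum at the reactant end of the path; both levels on geometries from B3LYP-D3(BJ)/def2-SVP. -1.8 kcal/mol: by so much this step's barrier moves from M06-2X/def2-TZVP, 95.4 kcal/mol, to ωB97M-V/def2-TZVP, 93.6 kcal/mol. Over 95 steps of the class, computed alike, that change has a median of -0.4 kcal/mol; its middle eight tenths run from -1.8 kcal/mol to +0.6 kcal/mol: this step lies at the lower edge of that span. The class's median move, -0.4 kcal/mol, is small: what counts on a next step of this class computed alike is the allowance: the barrier at M06-2X/def2-TZVP with the median added came within 1.4 kcal/mol of the barrier at ωB97M-V/def2-TZVP in eight of ten or more of these steps. This step's own sum, 95.0 kcal/mol, misses its barrier at ωB97M-V/def2-TZVP by 1.4 kcal/mol: within the allowance; with nothing added the two barriers lie 1.8 kcal/mol apart; this step is itself among the 95 steps counted.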